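Two bonds have to be made in `CC(=O)[N-:8][N+:4](C)=[CH2:3].C/[CH:2]=[CH:7]/C=O>>CC(=O)[N:8]1[N:4](C)[CH2:3][C@@H:7](C=O)[C@@H:2]1C`, C3-C7 and N8-C2, and none is broken outright: C3-N4 drops to a single bond, and C7-C2 drops to a single bond. As drawn, from left to right, this step is a 1,3-dipolar cycloaddition of an azomethine imine to an alkene. One partner, `CC(=O)[N-:8][N+:4](C)=[CH2:3]`, is neutral overall and carries its two formal charges on adjacent nitrogen atoms. N4 bears the positive charge, a methyl group and the double bond to C3, while N8 bears the negative charge and an acetyl group. C3 is a methylene end with two hydrogens, and the three atoms C3, N4 and N8 form the reacting chain of this partner. The other partner, `C/[CH:2]=[CH:7]/C=O`, is an unsaturated aldehyde of four carbon atoms. Its double bond joins C2, which bears a methyl group and a hydrogen, to C7, which bears a formyl group and a hydrogen, and the methyl and formyl groups stand trans across that double bond. The new C3-C7 bond joins the methylene end to the carbon that bears the formyl group. The new N8-C2 bond joins the acylated nitrogen to the carbon that bears the methyl group. The product, `CC(=O)[N:8]1[N:4](C)[CH2:3][C@@H:7](C=O)[C@@H:2]1C`, carries no formal charges and holds a new five-membered ring with two adjacent nitrogen atoms, in which C7 and C2 are now stereocentres. The transition state of this step has the exo shape, with the formyl group s-trans to the reacting C7-C2 double bond. Barriers from the separated molecules, in electronic energy, in the gas phase, on geometries optimised at B3LYP-D3(BJ)/def2-SVP. At M06-2X/def2-TZVP this step's barrier is 10.0 kcal/mol, at ωB97M-V/def2-TZVP 9.5 kcal/mol: a move by -0.5 kcal/mol. Eight of ten of the 95 steps of its class computed alike show a move between -0.7 kcal/mol and +0.1 kcal/mol, with a median of -0.2 kcal/mol: this step lies inside that span. The class's median move, -0.2 kcal/mol, is small: what counts on a next step of this class computed alike is the allowance: the barrier at M06-2X/def2-TZVP with the median added came within 0.5 kcal/mol of the barrier at ωB97M-V/def2-TZVP in eight of ten or more of these steps. On this step itself 10.0 kcal/mol with the median added gives 9.8 kcal/mol, 0.3 kcal/mol from the 9.5 kcal/mol at ωB97M-V/def2-TZVP: within that allowance; without the median added the miss is 0.5 kcal/mol; this step is one of the 95 steps counted.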